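What the forecaster could see in this case was limited to the drawn structures, the bonds that change, the level and the medium; it could see no number from the calculation, neither an energy nor a length nor a charge. The reaction as drawn is `C1CC[S:8]C1.CCC[CH2:2][Cl:3]>>CCC[CH2:2][S+:8]1CCCC1.[Cl-:3]`. As drawn, from left to right, this step is a bimolecular alkylation of a sulfide by an alkyl halide to a sulfonium salt. Partner A is `C1CC[S:8]C1`, which bears S8, and partner B is `CCC[CH2:2][Cl:3]`, which bears C2 and Cl3. Read off the drawing, partner A is a saturated five-membered ring with S8 as its one heteroatom, and partner B is an unbranched four-carbon chain whose end carbon C2 bears Cl3. Two bonds change: S8-C2 forms and C2-Cl3 breaks. On the product side S8 bears three carbon substituents and a formal positive charge, and Cl3 stands alone as an anion.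

The forecaster reasoned that the ring sulfur would attack C2 from the side opposite the chlorine. The forecaster expected the polar medium to stabilise the forming ion pair and to lower the barrier. It reasoned that creating charge from neutral partners should cost energy all the same. The forecaster judged sulfur to be soft and polarizable, and it judged the ring to leave the lone pairs exposed. The propyl chain on C2 was thought to add no electronic activation. The forecaster judged chloride a fair leaving group, and it expected the carbon-chlorine bond to need an appreciable stretch. The forecaster guessed one value for the barrier and one length for each changing bond at the transition state. It pictured both bonds stretched by comparable fractions, with the charge only partly developed. The forecaster concluded that the transition state would be central.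

The energies come next. The level is ωB97M-V/def2-TZVP//B3LYP-D3(BJ)/ma-def2-SVP (with p functions on hydrogen) in a conductor-like polarizable continuum model of acetonitrile and the energies are given in electronic energy, unless something else is named; a barrier is counted from the complex of the two partners; the geometries were optimised in that medium too. For the climb to the transition state, the calculation has a 23.3 kcal/mol barrier in electronic energy above the complex of the two partners at ωB97M-V/def2-TZVP//B3LYP-D3(BJ)/ma-def2-SVP (with p functions on hydrogen) in a conductor-like polarizable continuum model of acetonitrile. The blind forecast of 22.0 kcal/mol for the barrier in electronic energy above the complex of the two partners at ωB97M-V/def2-TZVP//B3LYP-D3(BJ)/ma-def2-SVP (with p functions on hydrogen) in a conductor-like polarizable continuum model of acetonitrile lies 1.3 kcal/mol under the calculated value and counts as a hit. The same path carries a reaction energy in electronic energy between the minima at the two ends of the path at ωB97M-V/def2-TZVP//B3LYP-D3(BJ)/ma-def2-SVP (with p functions on hydrogen) in a conductor-like polarizable continuum model of acetonitrile that comes to -6.1 kcal/mol.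

The lengths are the next question, bond by bond. The path begins with C2-Cl3 at 1.84 Å at the reactant end of the path, and the transition state has C2-Cl3 at 2.40 Å at the transition state. The forecast of 2.35 Å for C2-Cl3 is 0.05 Å shorter than the calculated value and counts as a hit. For the bond that forms, the path ends with S8-C2 at 1.84 Å at the product end of the path, and the transition state has S8-C2 at 2.56 Å at the transition state. The forecast of 2.45 Å for S8-C2 is 0.11 Å shorter than the calculated value and counts as a hit.

Turning to the frontier orbitals of the two partners, the calculation finds the HOMO of partner A at -6.2 eV at B3LYP-D3(BJ)/ma-def2-SVP (with p functions on hydrogen) and the LUMO of partner B at 0.1 eV at B3LYP-D3(BJ)/ma-def2-SVP (with p functions on hydrogen). For the reverse pairing it finds the HOMO of partner B at -8.2 eV at B3LYP-D3(BJ)/ma-def2-SVP (with p functions on hydrogen) and the LUMO of partner A at 0.3 eV at B3LYP-D3(BJ)/ma-def2-SVP (with p functions on hydrogen). The gap from the HOMO of partner A to the LUMO of partner B at B3LYP-D3(BJ)/ma-def2-SVP (with p functions on hydrogen), 6.3 eV, is smaller than the gap from the HOMO of partner B to the LUMO of partner A at B3LYP-D3(BJ)/ma-def2-SVP (with p functions on hydrogen), 8.5 eV.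

The next question concerns the single atoms. The bond orders are of Wiberg's kind, in the IAO basis and the charges are IAO charges, at B3LYP-D3(BJ)/ma-def2-SVP (with p functions on hydrogen). The figures for the ring sulfur run from -0.03 e on S8 at the reactant end of the path to 0.18 e on S8 at the transition state. The carbon that changes partners runs from -0.19 e on C2 at the reactant end of the path to -0.09 e on C2 at the transition state. The chlorine runs from -0.20 e on Cl3 at the reactant end of the path to -0.67 e on Cl3 at the transition state. Counted by molecule, partner A has given up 0.28 e of charge at the transition state, and partner B has taken up 0.28 e of charge at the transition state.

How far have the bonds themselves come at the transition state? Along the path the bonds change in one stage. The optimised structure has an S8-C2 bond order of 0.35 at the transition state and a C2-Cl3 bond order of 0.43. S8-C2 has covered 36% of the way to its product bond order, and C2-Cl3 has covered 55% of the way to its product bond order. The two forming and breaking bonds have made 46% of their change in bond order on average, and the same structure has a synchronicity of 0.80 at the transition state. As for the position of the transition state, the blind forecast that the transition state would be central holds: the transition state is central.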